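At the transition state of this step, which oxygen holds the proton? Here is the step as drawn: `CCCCCC[C@H](C)C(=O)/C=C1\C(C(=O)OC)=C2C=COC(C)=C2[C@]1(C)[OH:9].CN(C)c1cc[n+:1]([C:6](C)=O)cc1.CC(=O)[O-:4]>>CCCCCC[C@H](C)C(=O)/C=C1\C(C(=O)OC)=C2C=COC(C)=C2[C@]1(C)[O:9][C:6](C)=O.CC(=O)[OH:4].CN(C)c1cc[n:1]cc1`. As drawn, the step is an acyl transfer from an acyl pyridinium ion to an alcohol, with a carboxylate taking the proton.

Read the structures. The substrate carries its hydroxyl group on a carbon of a five-membered ring; that carbon also bears a methyl group and has no hydrogen. Its oxygen is O9, and H9 sits on it. In the acetyl dimethylaminopyridinium, the acetyl carbon C6 is bonded to the ring nitrogen N1, which bears the formal positive charge, and a dimethylamino group stands on the ring carbon opposite N1. The acetate brings O4, with the formal negative charge.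

What must change? At the acetyl carbon, O9-C6 forms and C6-N1 breaks. At the proton, O9-H9 breaks and H9-O4 forms. So where do H9 and C6 stand between their old and new partners?

The transition state has O9-C6 of length 2.00 Å and H9-O4 at 1.12 Å and C6-N1 at 1.54 Å and O9-H9 at 1.32 Å at the saddle point. For the two bonds that break, compare O9-H9 measuring 1.01 Å at the path's start and C6-N1 measuring 1.48 Å at the start of the path. For the two bonds that form, compare H9-O4 measuring 0.98 Å at the path's end and O9-C6 measuring 1.38 Å at the end of the path.

Lengths are one measure and bond orders another: GFN2-xTB supplied the bond orders, of Wiberg's kind. Which oxygen shares more with H9? The saddle point shows a bond order of 0.55 for H9-O4 at the transition state beside a bond order of 0.28 for O9-H9. And around C6? There you find a bond order of 0.32 for O9-C6 beside a bond order of 0.80 for C6-N1.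

What is the barrier, and where does the step end? The geometries and energies come from a neural network potential, OrbMol v2. The potential was fitted to ωB97M-V with def2-TZVPD. A small network taught on like steps at the potential's target DFT level corrected each electronic energy. Now for the energies: the scale is gas-phase electronic energy, from the reactant-side minimum; at the start of the path the molecules lie together as a single complex. The computation returns an activation barrier of 10.7 kcal/mol. For the whole step, it gives an energy change of -9.4 kcal/mol from the first minimum to the last, the products staying together as one complex. Only one starting arrangement and conformer of the partners was followed. The electronic energies hold no zero-point energy, and a hydrogen moves in this step. The path ends with the pyridine off the carbon, and a shallow adduct in between cannot be ruled out at the reference level.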